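Look at what all four paths share. They start from the same two molecules, the diene `Br[C:1]([CH:4]=[CH2:8])=[CH2:7]` and the amide `CNC(=O)[CH:5]=[CH2:3]`. Take the diene: C1 carries the bromine, C7 is the methylene end joined to C1, and C8 is the methylene end joined to C4. Now the amide: C5 carries the amide group, and C3 is its methylene end. In every path two new bonds form, one at C7 and one at C8. The reacting atoms form a ring of six atoms at the transition state, and the amide's carbonyl group there is s-cis to the reacting C5-C3 double bond on all four paths. What else changes? C4-C1 rises to a double bond. C8-C4 drops to a single bond, C1-C7 drops to a single bond, and C5-C3 drops to a single bond.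

Here is the fork. Which end of the diene meets which end of the amide? In the para paths, C8-C5 and C7-C3 form: `Br[C:1]([CH:4]=[CH2:8])=[CH2:7].CNC(=O)[CH:5]=[CH2:3]>>CNC(=O)[C@@H:5]1[CH2:8][CH:4]=[C:1](Br)[CH2:7][CH2:3]1`. In that ring, C5 is joined to C8, C8 to C4, and C4 to C1. In the meta paths, C8-C3 and C7-C5 form: `Br[C:1]([CH:4]=[CH2:8])=[CH2:7].CNC(=O)[CH:5]=[CH2:3]>>CNC(=O)[C@@H:5]1[CH2:7][C:1](Br)=[CH:4][CH2:8][CH2:3]1`. In that ring, C5 is joined to C7, and C7 to C1. Each pairing then goes by two names, endo and exo, with the same bonds changing under both. You now have four paths: endo para, endo meta, exo para and exo meta.

What is open? How far have the new bonds come at each transition state? How high is each barrier? And what separates the four paths in reaction energy?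

Start with the new bonds, and with the convention behind them: charges are IAO charges and bond orders are Wiberg bond orders in the IAO basis, at B3LYP-D3(BJ)/def2-SVP. Take endo para. C8-C5 has covered 27% of the way to its product bond order at the transition state of the endo para path, and C7-C3 has covered 42% of the way to its product bond order. Now an energy enters, and you need its convention too: barriers are counted from the separated molecules; unless something else is named they are given in electronic energy, in the gas phase, at ωB97M-V/def2-TZVP//B3LYP-D3(BJ)/def2-SVP. The endo para path has a barrier on the endo para path of 17.8 kcal/mol in electronic energy above the separated molecules at ωB97M-V/def2-TZVP//B3LYP-D3(BJ)/def2-SVP in the gas phase.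

Turn to endo meta. C8-C3 has covered 40% of the way to its product bond order at the transition state of the endo meta path, and C7-C5 has covered 29% of the way to its product bond order. This path has a barrier on the endo meta path of 17.6 kcal/mol in electronic energy above the separated molecules at ωB97M-V/def2-TZVP//B3LYP-D3(BJ)/def2-SVP in the gas phase.

Next comes exo para. C8-C5 has covered 28% of the way to its product bond order at the transition state of the exo para path, and C7-C3 has covered 43% of the way to its product bond order. Here you find a barrier on the exo para path of 16.3 kcal/mol in electronic energy above the separated molecules at ωB97M-V/def2-TZVP//B3LYP-D3(BJ)/def2-SVP in the gas phase.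

Finally, exo meta. C8-C3 has covered 40% of the way to its product bond order at the transition state of the exo meta path, and C7-C5 has covered 30% of the way to its product bond order. The calculation gives this path a barrier on the exo meta path of 16.6 kcal/mol in electronic energy above the separated molecules at ωB97M-V/def2-TZVP//B3LYP-D3(BJ)/def2-SVP in the gas phase.

Now set the paths side by side, beginning with the two exo paths. The barrier in electronic energy above the separated molecules at ωB97M-V/def2-TZVP//B3LYP-D3(BJ)/def2-SVP in the gas phase of the exo para path and that of the exo meta path lie 0.3 kcal/mol apart, which counts as about the same. For the verdict on this pair, the exo para path and the exo meta path lie too close to name a winner. What about the exo para path beside each endo path? The barrier in electronic energy above the separated molecules at ωB97M-V/def2-TZVP//B3LYP-D3(BJ)/def2-SVP in the gas phase on the exo para path, 16.3 kcal/mol, is lower than that on the endo meta path, 17.6 kcal/mol. Beside the endo para path, going from the exo para path to the endo para path raises the barrier in electronic energy above the separated molecules at ωB97M-V/def2-TZVP//B3LYP-D3(BJ)/def2-SVP in the gas phase by 1.5 kcal/mol, from 16.3 kcal/mol to 17.8 kcal/mol. And the two endo paths? The barrier in electronic energy above the separated molecules at ωB97M-V/def2-TZVP//B3LYP-D3(BJ)/def2-SVP in the gas phase on the endo meta path, 17.6 kcal/mol, and that on the endo para path, 17.8 kcal/mol, are about the same. Across the series you have a range of 1.5 kcal/mol between the lowest and the highest value of the barrier in electronic energy above the separated molecules at ωB97M-V/def2-TZVP//B3LYP-D3(BJ)/def2-SVP in the gas phase in the series.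

Where do the transition states stand on the way from the molecules to the ring? The transition state is early in all four paths. And how do the two new bonds of the exo para path compare? At the transition state of the exo para path, C8-C5 is less advanced than C7-C3.

One question remains, the reaction energies. In rising order of the reaction energy in electronic energy between the separate, relaxed molecules of the two sides at ωB97M-V/def2-TZVP//B3LYP-D3(BJ)/def2-SVP in the gas phase: the endo para path, -48.7 kcal/mol, and the exo para path, -48.7 kcal/mol, and the endo meta path, -48.5 kcal/mol, and the exo meta path, -48.5 kcal/mol, about the same.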